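Which bonds have to be made and broken in `C/[N+:2]([CH2-:5])=[CH:6]/C#N.O=C(C(F)(F)F)[CH:7]=[CH2:9]>>C[N:2]1[CH2:5][CH2:9][C@H:7](C(=O)C(F)(F)F)[C@@H:6]1C#N`, and how high is the barrier of this step?

The step drawn here, read from left to right, is a 1,3-dipolar cycloaddition of an azomethine ylide to an alkene.

Two bonds have to be made, C6-C7 and C5-C9, and none has to be broken. Take each partner in turn, and you can find these atoms for yourself. The ylide is a chain of three atoms: C5, N2 and C6. N2 stands in the middle and carries a methyl group and a positive formal charge. C5 is a methylene end with a negative formal charge, joined to N2 by a single bond as drawn. C6 is joined to N2 by a double bond, and it carries one hydrogen and a cyano group. The alkene has two reacting carbons, C7 and C9. C9 is a methylene end. C7 carries one hydrogen and a ketone carbonyl, and that carbonyl carbon is bonded to a trifluoromethyl group.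

Now pair the ends. C6, the carbon with the cyano group, meets C7, the carbon with the ketone. C5 meets C9, methylene with methylene. C7-C9 drops to a single bond. What is new in the product is a five-membered ring of N2, C5, C9, C7 and C6. N2 now has three single bonds and no formal charge, and the ring has two neighbouring stereocentres at C6 and C7. The transition state that connects the two sides has the exo shape, with the ketone carbonyl s-cis to the reacting C7-C9 double bond.

Gas phase, electronic energies, barriers from the complex of the two partners; the geometries come from B3LYP-D3(BJ)/def2-SVP. The barriers here count from the complex to which the two molecules first bind: at B3LYP-D3(BJ)/def2-SVP it lies 8.7 kcal/mol below them, and from them the barrier would read -8.5 kcal/mol, a negative number. Keep basis-set superposition in mind: with a double-zeta basis, partners that sit close use each other's basis functions, so the complex and the saddle point both come out a few kcal/mol too low relative to the separated molecules. Between B3LYP-D3(BJ)/def2-SVP and B3LYP-D3(BJ)/def2-TZVP this step's barrier moves by +0.4 kcal/mol: from 0.2 kcal/mol to 0.6 kcal/mol. Eight of ten of the 308 steps of its class computed alike show a move between +0.8 kcal/mol and +1.9 kcal/mol, with a median of +1.4 kcal/mol: this step lies under the lower end of that span. What to allow for on a next step of this class computed alike: 0.6 kcal/mol around the barrier at B3LYP-D3(BJ)/def2-SVP with the class's median added, as in eight of ten or more of these steps. For this step the sum did not come within the allowance: 1.6 kcal/mol, 1.0 kcal/mol from its barrier at B3LYP-D3(BJ)/def2-TZVP; with nothing added the two barriers lie 0.4 kcal/mol apart; this step is one of the 308 steps counted.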